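What happens to the atoms in this rearrangement, and what should I allow for on the barrier of the next step of its kind?

Look at what sits around the reacting atoms in the reaction as drawn: `c1cncc([C:5]([CH2:4][O:6][CH:8]=[CH2:1])=[CH2:7])c1>>c1cncc([C:5](=[CH2:4])[CH2:7][CH2:1][CH:8]=[O:6])c1`. The reactant carries a six-membered pyridine ring, bonded to C5 through the ring carbon next but one to the ring nitrogen. C5 has two further neighbours: C7, a methylene end joined to it by a double bond, and C4, a methylene carbon bonded to the ether oxygen O6. Beyond O6 stands C8, which bears one hydrogen and a double bond to C1, another methylene end. As drawn, from left to right, this step is a Claisen-type [3,3]-sigmatropic rearrangement of an allyl vinyl or allyl aryl ether, sulfide or amine.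

The reacting chain runs C1, C8, O6, C4, C5, C7. Its two ends, C1 and C7, carry hydrogens alone, and the one group on the chain besides hydrogen is the pyridine ring at C5. The atoms of that ring change no bonds.

Now the changes. C1-C7 forms, joining the two ends of the chain, and O6-C4 breaks. C8-O6 rises to a double bond, and C1-C8 drops to a single bond. In the same step, C4-C5 rises to a double bond, and C5-C7 drops to a single bond. In the calculation, the reacting atoms form a ring of six atoms at the saddle point, in the shape of a chair. New in the product are an aldehyde group at C8 and a methylene end, C4, on C5, which keeps the pyridine ring.

Barriers from the reactant at its lowest located minimum, in electronic energy, in the gas phase, on geometries optimised at B3LYP-D3(BJ)/def2-SVP. At B3LYP-D3(BJ)/def2-SVP this step's barrier is 26.1 kcal/mol, at ωB97M-V/def2-TZVP 30.7 kcal/mol: a move by +4.6 kcal/mol. Over 2,091 steps of the class, computed alike, that change has a median of +6.1 kcal/mol; its middle eight tenths run from +4.8 kcal/mol to +7.6 kcal/mol: this step lies under the lower end of that span. In eight of ten or more of these steps the class's median, added to the barrier at B3LYP-D3(BJ)/def2-SVP, gave the barrier at ωB97M-V/def2-TZVP to within 1.5 kcal/mol: on a next step of the class computed alike allow for that much. This step's own sum, 32.2 kcal/mol, misses its barrier at ωB97M-V/def2-TZVP by 1.5 kcal/mol: within the allowance.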